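The step in question is `C1CN(CCN1C)c1nnc(Nc2ccccc2NC2=NNC(=O)C2)[cH:9][cH:5]1.[CH3:4]>>c1ccc(c(c1)NC1CC(=O)NN=1)N[C]1N=NC(=[CH:5][C@H:9]1[CH3:4])N1CCN(C)CC1`. In the substrate, C9 and C5 each carry one hydrogen and stand side by side in a six-membered ring that also holds two adjacent nitrogens. The ring carbon next to C9 bears the secondary amine nitrogen that links to the benzene ring; the ring carbon next to C5 bears a nitrogen of the piperazine ring. The step is an addition of a small carbon radical to a ring carbon of a six-membered aromatic ring. The methyl carbon is C4, and it attaches at C9, so C9-C4 forms. C5-C9 becomes single. In the product as drawn, the ring carbon bearing the amine nitrogen is the radical centre, and C5 is double-bonded to the carbon bearing the piperazine nitrogen. No bond breaks in the drawing.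

The drawing leaves questions open. How far apart are C9 and C4 at the transition state? How much of the change in the ring bond is present there? The calculation places C9-C4 at 2.25 Å at the transition state and C5-C9 at 1.38 Å at the saddle. Beside these stand C5-C9 at 1.36 Å in the path's first minimum and C5-C9 at 1.49 Å at the end of the path. The bond to the methyl carbon appears as C9-C4 at 1.55 Å in the path's last minimum.

How large is the barrier, and where does the step finish? For the energies, counting starts at the isolated molecules, with gas-phase free energy (low modes after Grimme, 1 atm and 298 K). Behind both energies and geometries stands OrbMol v2, a neural network potential. The addition faces a 16.4 kcal/mol barrier. The step comes with a reaction energy of -9.4 kcal/mol, between the separate, relaxed molecules of both sides. One starting conformer lies behind the barrier. The potential aims to copy ωB97M-V in def2-TZVPD. The energy of the separated reactants was raised by four tenths of a kcal/mol, to match DFT on steps of this kind.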